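Which bonds have to be made and broken in `CCC[C:7]([O:6][CH2:5][C:9]#[CH:1])=[CH2:2]>>CCC[C:7](=[O:6])[CH2:2][CH:1]=[C:9]=[CH2:5]`, and what sits at the reacting atoms? The step drawn here, read from left to right, is a propargyl Claisen-type [3,3]-sigmatropic rearrangement to an allene. The bond to be made is C2-C1 and the bond to be broken is O6-C5; these are the only two bonds that appear or disappear between the two structures.

The reactant `[CH:1]#[C:9][CH2:5][O:6][C:7](=[CH2:2])CCC` is an open-chain ether, and O6 is its one oxygen, with a different carbon arm on each side. On one side O6 is bonded to C7, which also bears a straight propyl chain and a double bond to C2. C7 carries no hydrogen, and C2 is a terminal methylene carbon with two hydrogens. On the other side O6 is bonded to C5, a methylene carbon, and C5 is joined by a single bond to C9. C9 carries no hydrogen and is triply bonded to C1, the terminal alkyne carbon with one hydrogen. The reacting atoms therefore make a chain that runs C2, C7, O6, C5, C9, C1, and its two ends, C2 and C1, are unbonded in the reactant. The propyl chain on C7 stands outside this chain and takes no part in the bond changes as drawn. Every hydrogen stays on its carbon.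

As C2-C1 forms and O6-C5 breaks, four further bonds change. C7-O6 rises to a double bond and C2-C7 drops to a single bond. C5-C9 rises to a double bond, and C9-C1 drops from a triple to a double bond. At the saddle point the reacting atoms form a ring of six atoms. Neither drawn molecule contains a ring. New in the product `[CH2:5]=[C:9]=[CH:1][CH2:2][C:7](=[O:6])CCC` are a ketone at C7, with O6 as its oxygen, and an allene running C1, C9, C5, joined to the ketone carbon through the methylene carbon C2.

B3LYP-D3(BJ)/def2-SVP for energies, geometries and harmonic frequencies alike, an ideal gas at 298.15 K and 1 atm; in this class one molecule passes through the saddle point, and barriers count from the reactant at its lowest located minimum. From electronic to Gibbs free energy a barrier adds three changes: zero-point energy, thermal enthalpy, and entropy times minus the temperature. This reaction's barrier: 27.1 kcal/mol in electronic energy, 26.2 kcal/mol in free energy; the correction is -0.9 kcal/mol. In the 177 reactions counted for this class the median correction is -0.6 kcal/mol, four in five from -1.4 kcal/mol to +0.5 kcal/mol; here it lies inside that range. Taking 0.6 kcal/mol off the electronic barrier of each of these reactions gave the one in free energy to within 1.1 kcal/mol in at least four cases in five: the margin to keep. Here: 26.5 kcal/mol with the median correction, 26.2 kcal/mol by the calculation: 0.3 kcal/mol apart, inside the margin.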